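Start with the two partners as drawn. The diene `CC(C)(C)/[CH:9]=[CH:6]/[CH:1]=[CH2:2]` has a tert-butyl group on its end carbon C9, while its other end, C2, is a plain methylene. C1 and C6 sit between those two ends and carry hydrogen. The alkyne `N#C[C:7]#[CH:5]` has a cyano group on C7 and a hydrogen on C5.

There are two ways to join these molecules, and both end in a six-membered ring. On the meta path, drawn as `CC(C)(C)/[CH:9]=[CH:6]/[CH:1]=[CH2:2].N#C[C:7]#[CH:5]>>CC(C)(C)[C@@H:9]1[CH:6]=[CH:1][CH2:2][C:7](C#N)=[CH:5]1`, C2-C7 and C9-C5 form. On the ortho path, drawn as `CC(C)(C)/[CH:9]=[CH:6]/[CH:1]=[CH2:2].N#C[C:7]#[CH:5]>>CC(C)(C)[C@@H:9]1[CH:6]=[CH:1][CH2:2][CH:5]=[C:7]1C#N`, C2-C5 and C9-C7 form. In the meta product the carbon with the cyano group is bonded to the ring methylene C2, and C5 is bonded to C9, the carbon with the tert-butyl group. In the ortho product the carbon with the cyano group is bonded directly to C9, and C5 is bonded to C2. The diene chain changes in the same way on both paths: C1-C6 rises to a double bond, while C2-C1 and C6-C9 each drop to a single bond. The triple bond between C5 and C7 ends up as a ring double bond. At the transition state of either path, the reacting atoms form a ring of six atoms. The choice is simply which alkyne carbon meets which end of the diene.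

From the structures alone, one would look for a difference in how those ends are matched. The forecaster reasoned that the alkyl group on C9 would push electron density through the diene and make C2 its most nucleophilic carbon. The cyano group was thought to pull density from C7 and leave C5 as the most electrophilic alkyne carbon. Pairing C2 with C5 should then bring the large orbital coefficients together, and the meta pairing would put them on mismatched atoms. Bringing C9 close to C7 was thought to carry a penalty, but the forecaster judged that it would only trim the electronic advantage. The forecaster expected that the ortho path would have the lower barrier.

Unless something else is named, barriers are counted from the separated molecules and given in electronic energy, in the gas phase, at ωB97M-V/def2-TZVP//B3LYP-D3(BJ)/def2-SVP. On the two barriers, the blind forecast that the ortho path would have the lower barrier does not hold: the barrier in electronic energy above the separated molecules at ωB97M-V/def2-TZVP//B3LYP-D3(BJ)/def2-SVP in the gas phase on the ortho path, 20.7 kcal/mol, and that on the meta path, 20.3 kcal/mol, are about the same. Put as a gap, the barrier in electronic energy above the separated molecules at ωB97M-V/def2-TZVP//B3LYP-D3(BJ)/def2-SVP in the gas phase of the meta path and that of the ortho path lie 0.4 kcal/mol apart, which counts as about the same; the meta path and the ortho path lie too close to name a winner.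

Next come the structures at the two saddle points. The charges are IAO charges and the bond orders are of Wiberg's kind, in the IAO basis, at B3LYP-D3(BJ)/def2-SVP. The transition state is early in both paths, and the two paths are about the same in the mean share of their change in bond order that the two forming bonds have made, the charge on C2 and the charge on C9, all at the transition state.

What sets the two structures apart is the balance between the two new bonds. The synchronicity at the ortho transition state, 0.56, is smaller than that at the meta transition state, 0.79. Looking at the ortho structure on its own, at the ortho transition state, C9-C7 is less advanced than C2-C5.

The former alkyne carbons are worth a look as well. The ortho structure has -0.13 e on C5 at the ortho transition state and -0.11 e on C7. The meta structure has -0.15 e on C5 at the meta transition state and -0.08 e on C7.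

Now for the two products themselves. The reaction energy in electronic energy between the separate, relaxed molecules of the two sides at ωB97M-V/def2-TZVP//B3LYP-D3(BJ)/def2-SVP in the gas phase on the ortho path, -66.1 kcal/mol, and that on the meta path, -66.6 kcal/mol, are about the same.

One more pair of numbers comes from the level used for the geometries. There, the barrier in electronic energy above the separated molecules at B3LYP-D3(BJ)/def2-SVP in the gas phase on the ortho path, 12.9 kcal/mol, is lower than that on the meta path, 14.5 kcal/mol.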